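What bonds change when these two ketenes combine, and what does a change of calculation do to the barrier?

Start from the groups in the drawing, `CC[CH:1]=[C:6]=O.ClC=[C:7]=[O:4]>>CC[C@H:1]1[C:6](=O)[O:4]/[C:7]1=C\Cl`. On the left, an ethyl group and one hydrogen sit on C1, and C1 is double-bonded to C6, the middle carbon of this ketene, whose other double bond goes to an unlabelled oxygen. The partner is chloroketene: the chlorine and one hydrogen sit on the carbon next to C7, and C7 is double-bonded to O4. The step drawn here, read from left to right, is a [2+2] cycloaddition of two ketenes to a 4-alkylidene beta-lactone (the diketene type).

Two bonds form, both between the molecules. C1-C7 forms, joining the ethyl-bearing carbon of one ketene to the middle carbon of the other. C6-O4 forms, joining the middle carbon of the ethyl ketene to the oxygen of chloroketene. C1-C6 drops to a single bond. C7-O4 drops to a single bond. The unlabelled oxygen stays doubly bonded to C6, and the chlorine-bearing carbon stays doubly bonded to C7.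

The product holds a new four-membered ring. Its members are C1, C6, O4 and C7, with O4 as the one ring oxygen. C1 now bears the ethyl group, its hydrogen and two ring bonds, and it is drawn with one configuration. C6 is the carbonyl carbon of the lactone. C7 bears ring bonds to C1 and O4 and an exocyclic double bond, drawn as one geometric isomer.

Electronic energies in the gas phase, barriers from the separated molecules; both levels on geometries from B3LYP-D3(BJ)/def2-SVP. +0.9 kcal/mol: by so much this step's barrier moves from B3LYP-D3(BJ)/def2-SVP, 10.6 kcal/mol, to B3LYP-D3(BJ)/def2-TZVP, 11.5 kcal/mol. For that change the class's median is +2.5 kcal/mol over 266 steps computed alike; eight of ten lie between +1.2 kcal/mol and +3.4 kcal/mol; this step lies under the lower end of that span. Add the class's median to a barrier at B3LYP-D3(BJ)/def2-SVP: in eight of ten or more of these steps the sum lay within 1.3 kcal/mol of the barrier at B3LYP-D3(BJ)/def2-TZVP; on a next step of the class allow for as much. On this step itself 10.6 kcal/mol with the median added gives 13.1 kcal/mol, 1.6 kcal/mol from the 11.5 kcal/mol at B3LYP-D3(BJ)/def2-TZVP: outside that allowance.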